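A: The forecaster could see the structures, the bonds that change, the level and the medium. It could see no number of the calculation. The step as drawn is `C1CCCC([C@H](C(O)=O)N2C[C@@H]([C@H](C2)CN2CCC(CC2)n2cnc3c2[n:1]ccc3)c2ccccc2)C1.c1c([CH2:3][Br:6])ccc(c1)F>>c1c(F)ccc([CH2:3][n+:1]2c3n(cnc3ccc2)C2CCN(C[C@H]3CN(C[C@@H]3c3ccccc3)[C@H](C3CCCCC3)C(=O)O)CC2)c1.[Br-:6]`.

B: Which atoms carry the change?

A: N1 is the pyridine-type nitrogen in the fused ring system of the substrate. C3 is the benzylic carbon of the fluorobenzyl bromide, and Br6 is the bromine bonded to it. N1-C3 forms and C3-Br6 breaks. The left side shows two neutral molecules, and the right side shows a cation and a bromide anion.

A: In kind, the step is a halide displacement at carbon by the ring nitrogen of a pyridine-type heteroarene.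

B: What could the forecaster reason from that alone?

A: The forecaster reasoned that making a cation and an anion from neutral molecules would have to be paid for in electronic energy. It thought the benzylic carbon a good electrophile and bromide a good leaving group. It judged N1 a reasonable nucleophile. The forecaster argued that the group on the neighbouring imidazole nitrogen would moderately hamper the approach to N1. It expected contact between the large substrate and the fluorobenzyl ring to offset part of the cost.

B: And the two changing bonds?

A: The forecaster pictured a strong stretch of C3-Br6 because separating the charges would demand it. It expected N1 to stand close to C3 at the transition state. That distance should remain clearly longer than the finished bond.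

B: Now the calculation. What stands behind its numbers?

A: The source of geometries and energies is the neural network potential OrbMol v2. Throughout, the measure is gas-phase electronic energy, from the separate molecules, unless said otherwise.

B: How high is the climb?

A: In the calculation this step has a barrier of 19.0 kcal/mol. The blind guess of 18.0 kcal/mol for the barrier was 1.0 kcal/mol too low. The path was traced from one starting conformer.

B: What does the transition state look like around C3?

A: The optimised structure shows an angle N1-C3-Br6 of 160° in the transition state.

B: And the bonding there?

A: Bond orders (Wiberg) and charges are from GFN2-xTB. The saddle point carries N1-C3 with a bond order of 0.37 in the transition state and C3-Br6 with a bond order of 0.42.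

B: Give me the distances, the forming bond to begin with.

A: The product side has an N1-C3 separation of 1.47 Å at the product end of the path, and the saddle point has N1-C3 measuring 1.97 Å in the transition structure. The guess of 2.05 Å for N1-C3 ended up 0.08 Å too long.

B: And the bond to bromine?

A: The fluorobenzyl bromide shows C3-Br6 at 1.97 Å at the reactant end, and the computed saddle point shows C3-Br6 measuring 2.66 Å at the saddle point. The forecast of 2.52 Å for C3-Br6 turned out 0.14 Å too short. The potential imitates ωB97M-V with def2-TZVPD.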